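`Br[C:4]#[N+:3][O-:9].C[Si](C)(C)/[CH:8]=[CH:6]\C>>C[Si](C)(C)[C@H:8]1[C:4](Br)=[N:3][O:9][C@H:6]1C`

`Br[C:4]#[N+:3][O-:9].CC/[CH:8]=[CH:6]\C>>CC[C@H:8]1[C:4](Br)=[N:3][O:9][C@H:6]1C`

As drawn, from left to right, either reaction is a 1,3-dipolar cycloaddition of a nitrile oxide to an alkene.

The two structures differ in one group: the substituent on C8 of the alkene is trimethylsilyl in the trimethylsilyl member and ethyl in the ethyl member. The first reactant in both members is bromonitrile oxide, in which bromine sits on C4, C4 is triply bonded to N3, and N3, with a formal positive charge, is bonded to O9, with a formal negative charge. The second reactant is an open-chain alkene whose double-bonded carbons are C6 and C8. Each of these carbons carries one hydrogen; C6 also carries a methyl group, which stands cis to the varied group across the double bond. In both members two bonds form, C4-C8 and O9-C6. C4-N3 drops to a double bond and C8-C6 drops to a single bond; as drawn, no bond breaks. The varied group is attached directly to C8, one end of the new C4-C8 bond. Silicon is the atom bonded to C8 in the trimethylsilyl member, and a methylene carbon in the ethyl member. Each product is a neutral ring of five atoms in the sequence C4, N3, O9, C6, C8; bromine stays on C4, and C6 and C8 are stereocentres.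

One set of geometries, from B3LYP-D3(BJ)/def2-SVP, serves both kinds of energy, and the harmonic frequencies come from there too; a gap is called only where it is larger than 1.0 kcal/mol; both members' barriers are counted from the separated molecules; all barriers here come from one level, B3LYP-D3(BJ)/def2-SVP, in the gas phase; a free energy here means 298.15 K and an ideal gas at 1 atm for every molecule; at the saddle point the two molecules move as one: of two molecules' translation and rotation only one molecule's is left, and the free energy counts that loss where the electronic energy does not. In electronic energy the calculation gives 2.7 kcal/mol for the trimethylsilyl member and 5.3 kcal/mol for the ethyl member: the trimethylsilyl member has the lower barrier, by 2.6 kcal/mol. In free energy the barrier is 16.1 kcal/mol for the trimethylsilyl member and 18.0 kcal/mol for the ethyl member; between the two lies a gap of 1.9 kcal/mol, the trimethylsilyl member being the lower. The change from electronic energy to free energy moves the trimethylsilyl member's barrier by +13.4 kcal/mol and the ethyl member's by +12.7 kcal/mol; with its sign, as the ethyl member's barrier less the trimethylsilyl member's, the gap reads +2.6 kcal/mol and then +1.9 kcal/mol: a move of 0.7 kcal/mol. With 781 pairs of 884 reactions of this class counted, barriers move by 13.0 kcal/mol in the median, gaps by 0.4 kcal/mol, each taken without its sign; in eight of ten pairs the gap moves by 0.8 kcal/mol at most; the order that is called in electronic energy, in 445 pairs, stands in free energy in 367, is turned round in none and is too close to call in 78; the count takes in this pair too. When a further pair of the class is taken up, take the gap in electronic energy as the estimate of the gap in free energy, usually to within 0.8 kcal/mol; a single barrier is another matter: its median move, 13.0 kcal/mol, is at least twice the gap's, 0.4 kcal/mol; the 0.8 kcal/mol comes from the spread of the gaps' moves and says nothing of the error of the harmonic treatment. This pair's gap moves by 0.7 kcal/mol, within the allowance of 0.8 kcal/mol; the pair's order holds: the trimethylsilyl member has the lower barrier in electronic energy and in free energy.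

How often such an estimate holds was counted on some computed cases of the class; for further cases it may hold less often.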